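`[CH2:6]=[S+:2][O-:5].FC(F)(F)[C:9]#[CH:3]>>FC(F)(F)[C:9]1=[CH:3][O:5][S:2][CH2:6]1`

`[CH2:6]=[S+:2][O-:5].O=[N+]([O-])c1ccc([C:9]#[CH:3])cc1>>O=[N+]([O-])c1ccc([C:9]2=[CH:3][O:5][S:2][CH2:6]2)cc1`

Each of the two reactions drawn here, read from left to right, is a 1,3-dipolar cycloaddition of a sulfine (a thiocarbonyl oxide) to an alkyne.

One thing changes between the two drawings: the group on C9 of the alkyne, which is a trifluoromethyl group in the trifluoromethyl member and a 4-nitrophenyl group in the 4-nitrophenyl member. The sulfine is the same small molecule in both reactions. Its methylene carbon C6 is double-bonded to sulfur S2, and S2 also carries oxygen O5, with the formal plus charge on S2 and the formal minus charge on O5. Each alkyne is terminal: C3 carries a hydrogen, C9 carries the varied group, and a triple bond joins the two carbons. Two bonds form in each reaction, C6-C9 and O5-C3. C6-S2 drops to a single bond, and C9-C3 drops to a double bond. The varied group sits directly on C9, an atom that gains a bond. In the 4-nitrophenyl member, the nitro group stands para to C9 on the benzene ring. Each product is a neutral five-membered ring, running C9, C3, O5, S2, C6 and back to C9, with sulfur and oxygen side by side and the varied group still on C9.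

Every barrier below is an electronic energy at B3LYP-D3(BJ)/def2-SVP; two barriers that lie 1.0 kcal/mol or less apart count as too close to call; either member's barrier starts from the separated molecules; one set of geometries, from the gas phase, serves both media.

In the gas phase the calculation gives 7.9 kcal/mol for the trifluoromethyl member and 12.4 kcal/mol for the 4-nitrophenyl member: the trifluoromethyl member has the lower barrier, by 4.5 kcal/mol.

For the trifluoromethyl member the barrier in a conductor-like polarizable continuum model of acetonitrile is 10.8 kcal/mol, for the 4-nitrophenyl member it is 14.9 kcal/mol: the trifluoromethyl member has the lower barrier, by 4.1 kcal/mol.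

Between the gas phase and the conductor-like model of acetonitrile the two barriers move by +2.9 kcal/mol (the trifluoromethyl member) and +2.5 kcal/mol (the 4-nitrophenyl member): the gap (the 4-nitrophenyl member's barrier less the trifluoromethyl member's) goes from +4.5 kcal/mol to +4.1 kcal/mol and so moves by 0.4 kcal/mol.

Taking the counted pairs of the class together, 562 pairs of 457 reactions, a single barrier moves by a median of 3.0 kcal/mol, the gap of a pair by a median of 0.4 kcal/mol, signs left aside; eight of ten gaps stay within 1.0 kcal/mol; among the 276 pairs with a called gap in the gas phase the order is the same in the conductor-like model of acetonitrile for 221, the other way round for 1 and too close to call for 54; the count takes in this pair too.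

With a further pair of the class in view, carry the gap over from the gas phase to the conductor-like model of acetonitrile unchanged and allow 1.0 kcal/mol, which covers eight cases of ten; against a gap's 0.4 kcal/mol, a barrier's own median move is 3.0 kcal/mol: twice as much or more; these numbers are on the change of medium alone, not on how true the continuum model is.

With 0.4 kcal/mol, the move of this pair's gap lies within the allowance of 1.0 kcal/mol; the order of the two holds, with the trifluoromethyl member the lower in the gas phase as in the conductor-like model of acetonitrile.

How often such an estimate holds was counted on some computed cases of the class; for further cases it may hold less often.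

A basis as small as def2-SVP describes oxidised sulfur poorly. Outside that comparison, on the same geometries, the more reliable ωB97M-V/def2-TZVP gives gas-phase barriers of 17.8 kcal/mol for the trifluoromethyl member and 23.1 kcal/mol for the 4-nitrophenyl member.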